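Bonds to make, reading the labels in `CO/[CH:6]=[CH:4]/[CH:8]=[CH2:1].C[C:2](C(=O)C(F)(F)F)=[CH2:5]>>CO[C@H:6]1[CH:4]=[CH:8][CH2:1][C@:2](C)(C(=O)C(F)(F)F)[CH2:5]1`: C1-C2 and C6-C5. No bond breaks outright. C2-C5 drops to a single bond, C1-C8 drops to a single bond, and C4-C6 drops to a single bond. C8-C4 rises to a double bond. C6 carries the methoxy group, C2 carries the methyl and trifluoroacetyl groups, and C1 and C5 are methylene ends. So C1, C2, C5, C6, C4 and C8 close into a ring of six atoms, with the new double bond inside it.

The step drawn here, read from left to right, is a Diels-Alder reaction.

The transition state is exo, with trifluoroacetyl as the reference group, and s-cis.

Open questions for later me: how high is the barrier, and from which starting point is it counted? How far does that number move with the level of theory while the geometries stay fixed? What does a solvent continuum do to it? And where does the step end?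

Energies are given in electronic energy at ωB97M-V/def2-TZVP//B3LYP-D3(BJ)/def2-SVP in the gas phase and a barrier is counted from the separated molecules, unless something else is named. For this step the calculation gives a barrier of 18.7 kcal/mol above the separated molecules, in electronic energy at ωB97M-V/def2-TZVP//B3LYP-D3(BJ)/def2-SVP in the gas phase.

The two partners also form a complex, a minimum at the reactant end of the path and a starting point of its own. From there the saddle point has a barrier of 19.0 kcal/mol above the complex of the two partners, in electronic energy at ωB97M-V/def2-TZVP//B3LYP-D3(BJ)/def2-SVP in the gas phase.

How far apart do the two starting points lie at the level of the geometries? Counted from the complex of the two partners the barrier in electronic energy at B3LYP-D3(BJ)/def2-SVP in the gas phase is 3.8 kcal/mol higher than counted from the separated molecules. Keep basis-set superposition in mind: with a double-zeta basis, partners that sit close use each other's basis functions, so the complex and the saddle point both come out a few kcal/mol too low relative to the separated molecules.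

Next comes the level of theory, with the saddle point and the minima left as they are. Side by side, the barrier in electronic energy above the separated molecules in the gas phase, always with the saddle point and the minima on both sides as optimised at B3LYP-D3(BJ)/def2-SVP, comes to 11.4 kcal/mol at B3LYP-D3(BJ)/def2-SVP, 21.7 kcal/mol at B3LYP/6-31G(d), 10.9 kcal/mol at B3LYP-D3(BJ)/6-31G(d), 15.4 kcal/mol at ωB97X-D/def2-SVP and 18.7 kcal/mol at ωB97M-V/def2-TZVP.

Now each shift against the level of the geometries, one at a time. In electronic energy in the gas phase, the change from B3LYP-D3(BJ)/def2-SVP to B3LYP/6-31G(d)//B3LYP-D3(BJ)/def2-SVP raises the barrier, counted from the separated molecules, by 10.3 kcal/mol. The second comparison keeps the functional and swaps the basis set: in electronic energy in the gas phase, the change from B3LYP-D3(BJ)/def2-SVP to B3LYP-D3(BJ)/6-31G(d)//B3LYP-D3(BJ)/def2-SVP moves the barrier, counted from the separated molecules, by 0.5 kcal/mol: the two values count as about the same. The third keeps the basis set and swaps the functional: in electronic energy in the gas phase, the change from B3LYP-D3(BJ)/def2-SVP to ωB97X-D/def2-SVP//B3LYP-D3(BJ)/def2-SVP raises the barrier, counted from the separated molecules, by 4.0 kcal/mol.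

Last comes the medium, with one solvent in two continuum models and then a second solvent in the two models. At B3LYP-D3(BJ)/def2-SVP, in electronic energy, a conductor-like polarizable continuum model of acetonitrile in place of the gas phase moves the barrier, counted from the separated molecules, by 0.8 kcal/mol: the two values count as about the same, and at B3LYP-D3(BJ)/def2-SVP, in electronic energy, the SMD (solvation model based on density) continuum model of acetonitrile in place of the gas phase moves the barrier, counted from the separated molecules, by 0.5 kcal/mol: the two values count as about the same. For the second solvent, at B3LYP-D3(BJ)/def2-SVP, in electronic energy, a conductor-like polarizable continuum model of toluene in place of the gas phase moves the barrier, counted from the separated molecules, by 0.4 kcal/mol: the two values count as about the same, and at B3LYP-D3(BJ)/def2-SVP, in electronic energy, the SMD (solvation model based on density) continuum model of toluene in place of the gas phase moves the barrier, counted from the separated molecules, by 0.5 kcal/mol: the two values count as about the same.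

Where does the step lead? The step has a -37.1 kcal/mol reaction energy between the minima at the two ends of the path, in electronic energy at ωB97M-V/def2-TZVP//B3LYP-D3(BJ)/def2-SVP in the gas phase. It also has a -30.8 kcal/mol reaction energy between the minima at the two ends of the path, in electronic energy at B3LYP-D3(BJ)/def2-SVP in the gas phase.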